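`CC(=O)N(C)[C:8]1=[C:5](C)[C:9](=[O:1])[C:4](=[O:6])[O:7]1`

The bonds in question are O7-C4, C4-C9, O7-C8, C5-C8, C9-C5 and C4-O6, all of them in the reaction as drawn: `CC(=O)N(C)[C:8]1=[C:5](C)[C:9](=[O:1])[C:4](=[O:6])[O:7]1>>CC(=O)N(C)[C:8]([C:5](C)=[C:9]=[O:1])=[O:7].[C-:4]#[O+:6]`. The step drawn here, read from left to right, is a loss of carbon monoxide from a furan-2,3-dione to an alpha-oxoketene.

What is the molecule on the left? It is a five-membered ring of four carbons and one oxygen. Going round it from the oxygen, the atoms are O7, C8, C5, C9 and C4, and C4 closes back onto O7. C8 and C5 share the double bond of the ring. C9 carries O1 as a carbonyl oxygen, and C4 carries O6 in the same way. Two carbonyl carbons therefore stand side by side in the ring, joined by C4-C9.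

What sits on the reacting atoms? C8 bears a nitrogen, and that nitrogen carries a methyl group and an acetyl group. C5 bears a methyl group. C9 and C4 bear nothing beyond their carbonyl oxygens and their ring neighbours. O7 is bonded to C4 and C8 alone.

What stands on the right? There are two molecules. One is carbon monoxide, `[C-:4]#[O+:6]`, made of C4 and O6 alone. The other is the open-chain alpha-oxoketene `CC(=O)N(C)[C:8](=[O:7])[C:5](C)=[C:9]=[O:1]`. In it C8 carries O7 as a carbonyl oxygen and keeps the nitrogen with its methyl and acetyl groups. C5 keeps its methyl group and sits between C8 and C9. C9 is bonded to C5 and O1 and to nothing else.

Which bonds go, and which change? Two bonds break, O7-C4 and C4-C9. Both of them end at C4, so this one carbon leaves the ring with O6 and the ring opens.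

No bond forms between atoms that were apart on the left. The rest is a change of bond order along the atoms that stay. O7-C8 rises to a double bond. C9-C5 rises to a double bond. C5-C8 drops to a single bond. C4-O6 rises to a triple bond. The bond from C9 to O1 is drawn double on both sides.

What stays connected? The chain of C8, C5 and C9 remains whole through the step, O7 stays on C8, and O1 stays on C9.

A bond's progress is the share made of its change in Wiberg bond order from end to end of the path; the energies, electronic, in the gas phase, at B3LYP-D3(BJ)/def2-SVP, count from the minimum at the reactant end of the path. This step's barrier is 28.8 kcal/mol and its reaction energy +17.7 kcal/mol. At the saddle point O7-C4 measures 2.12 Å (bond order 0.21) and C4-C9 measures 2.07 Å (bond order 0.36).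

The 158 steps of its class, computed alike, have a median of 69% for how far the two breaking bonds have come at the saddle point, and eight of ten lie between 65% and 74%; here it is 69% on the mean: this step lies inside that span. Halved at the median of their reaction energies, +18.8 kcal/mol, these steps show a median of 67% at the saddle points of the less uphill half and of 72% in the other half: in this class the bonds have come less far at the saddle points of the less uphill steps; this step is of the less uphill half. Taken class by class, 87 classes computed alike: the classes' saddle points lie at a median of 27% in the third with the most downhill median reaction energies (-107.9 kcal/mol to -31.5 kcal/mol), 39% in the middle third, 51% in the third at the uphill end (-9.5 kcal/mol to +39.7 kcal/mol); this step's class, at +18.8 kcal/mol, belongs to the last third; for related steps textbooks know this direction, the more downhill the earlier the saddle point, as the Hammond postulate.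

Of every 100 steps of this step's class 78 have the bond in O7-C4's place further along at the saddle point, 0 the one in C4-C9's place, and in 22 the two are level or no call can be made; in this step O7-C4 is the further along. Eight of ten or more of the steps of this step's class keep within 5 points of its median; allow for as much on a next step of the class; less far the less uphill that next step is. This step's reaction energy is better taken from ωB97M-V/def2-TZVP, which on the same geometries gives +10.0 kcal/mol. At ωB97M-V/def2-TZVP the median reaction energy for this step's class would be about +12 kcal/mol in place of +18.8 kcal/mol.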